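The bonds to be made and broken, named by their atom labels, can all be read from this drawing: `CCC[C:9]#[N+:1][S-:5].c1cc([C:3]#[CH:7])co1>>CCC[c:9]1[n:1][s:5][c:3](-c2ccoc2)[cH:7]1`. The step drawn here, read from left to right, is a 1,3-dipolar cycloaddition of a nitrile sulfide to an alkyne.

Two bonds have to be made: C9-C7 and S5-C3. None has to be broken outright, and every pair of atoms joined on the left stays joined on the right. Besides the two new bonds, the drawing changes C9-N1 and C7-C3: each is a triple bond on the left and a bond inside a ring on the right.

Now the partners, one at a time. `CCC[C:9]#[N+:1][S-:5]` is the nitrile sulfide, and its working part is a chain of three atoms: C9, N1 and S5. N1 carries the formal positive charge and S5 the formal negative charge. C9 bears a propyl group, and S5 bears nothing beyond its link to N1. `[CH:7]#[C:3]c1ccoc1` is the alkyne. Its C7 end carries a hydrogen. Its C3 end carries a furan ring, attached through a ring carbon that is not bonded to the ring oxygen. That furan ring is drawn the same on both sides of the arrow, and none of its atoms has a label.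

The pairing as drawn puts the hydrogen-bearing end of the alkyne on the propyl-bearing carbon, and the furan-bearing end on sulfur. What is new in `CCC[c:9]1[cH:7][c:3](-c2ccoc2)[s:5][n:1]1` is a five-membered ring of C9, N1, S5, C3 and C7, with the formal charges gone. Neither partner loses an atom.

On geometries from B3LYP-D3(BJ)/def2-SVP throughout: electronic energies in the gas phase, with barriers from the separated molecules. 14.3 kcal/mol at B3LYP/def2-SVP, 6.8 kcal/mol at B3LYP-D3(BJ)/def2-SVP: this step's barrier moves by -7.5 kcal/mol between the two. Over 298 steps of the class, computed alike, that change has a median of -8.1 kcal/mol; its middle eight tenths run from -10.0 kcal/mol to -6.1 kcal/mol: this step lies inside that span. A next step of this class computed alike: its barrier at B3LYP/def2-SVP plus the class's median, give or take 2.0 kcal/mol, is what to expect at B3LYP-D3(BJ)/def2-SVP: it held in eight of ten or more of these steps. For this step too the sum came within the allowance: 6.2 kcal/mol, 0.6 kcal/mol from its barrier at B3LYP-D3(BJ)/def2-SVP.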